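On seeing `F[C:8]F.CC(=O)[C:5]#[C:4]C(F)(F)F>>CC(=O)[C:5]1=[C:4](C(F)(F)F)[C:8]1(F)F`, the forecaster thought of a carbene closing a ring across a triple bond. The discussion here concerns this single step alone.

The step drawn here, read from left to right, is an addition of a singlet carbene to an alkyne (a cyclopropene forms).

Partner A is `F[C:8]F`, which bears C8, and partner B is `CC(=O)[C:5]#[C:4]C(F)(F)F`, which bears C4 and C5. C8 bears two fluorine atoms and nothing else. In the other molecule, C5 carries the acetyl group and C4 carries the trifluoromethyl group, and the two carbons are joined by the triple bond. Two bonds form, C8-C5 and C8-C4. The drawn product holds a three-membered ring that carries the acetyl group, the trifluoromethyl group and two fluorine atoms. No atom leaves: every atom of the two reactants stands in the product.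

The forecaster judged partner A a sluggish reagent whose empty orbital was damped by the fluorine lone pairs. It reasoned that the acetyl and trifluoromethyl groups would leave both ends of partner B electron-poor. The forecaster thought such an alkyne would be a weak partner for the electrophilic side of the carbene. The forecaster concluded that the main interaction should be donation from the carbene lone pair into the empty pi orbital of partner B. The forecaster assumed that this empty orbital would have its largest coefficient on C4, the carbon remote from the carbonyl. C8 should therefore lean toward C4, and the C8-C5 bond should still be long and only beginning to form.

The forecaster expected a real barrier because neither end seemed strongly activated toward a stabilised carbene. It also expected resistance because an alkyne pi system should be stiffer than that of an alkene. The forecaster reasoned that ring closure should release much energy since two strong sigma bonds would replace a pi bond. The forecaster pictured the carbene approaching sideways over one carbon. With that driving force, the transition state should be reached early, and the alkyne should be barely bent. Both new bonds should then be much longer than their final values, and C8-C4 should be the shorter of the two.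

The calculation supplies the rest, one quantity at a time. The path runs in one stage. The level is ωB97M-V/def2-TZVP//B3LYP-D3(BJ)/def2-SVP in the gas phase, the energies are given in electronic energy and a barrier is counted from the separated molecules, unless something else is named. The step as a whole comes to a -50.0 kcal/mol reaction energy at ωB97M-V/def2-TZVP//B3LYP-D3(BJ)/def2-SVP in the gas phase, in electronic energy, between the separate, relaxed molecules of the two sides.

How high is the climb? The calculation arrives at a 6.9 kcal/mol barrier at ωB97M-V/def2-TZVP//B3LYP-D3(BJ)/def2-SVP in the gas phase, in electronic energy, above the separated molecules. The blind forecast of 13.0 kcal/mol for the barrier in electronic energy above the separated molecules at ωB97M-V/def2-TZVP//B3LYP-D3(BJ)/def2-SVP in the gas phase came out 6.1 kcal/mol too high.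

The geometry of the saddle point comes next. The optimised structure has C8-C4 measuring 2.14 Å at the transition state. The forecast of 2.15 Å for C8-C4 came out 0.01 Å too long, which counts as a hit. In the same structure one finds C8-C5 measuring 2.70 Å. As to this distance, the forecast of 2.55 Å for C8-C5 came out 0.15 Å too short, which counts as a hit. At the other end of the path stand C8-C5 measuring 1.46 Å at the product end of the path and C8-C4 measuring 1.46 Å.

Reaching the saddle point also asks each partner to change shape. The electronic distortion energy of partner A at B3LYP-D3(BJ)/def2-SVP in the gas phase, 0.1 kcal/mol, is smaller than that of partner B, 4.4 kcal/mol. Between the two partners in those shapes the calculation places an electronic interaction energy of -3.7 kcal/mol between the two distorted partners at the transition state at B3LYP-D3(BJ)/def2-SVP in the gas phase.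

By bond order is meant the Wiberg bond order in the IAO basis, by charge the IAO charge, at B3LYP-D3(BJ)/def2-SVP. How far have the bonds come? The structure carries a bond order of 0.28 for C8-C4 at the transition state, a bond order of 0.20 for C8-C5 and a bond order of 2.51 for C5-C4. C8-C4 has made 27% of its change in bond order, and C8-C5 has made 20% of its change in bond order. The two forming bonds have made 23% of their change in bond order on average, with a synchronicity of 0.84 at the transition state. The blind forecast that the transition state would be early holds: this is an early transition state.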